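Question: how high is the barrier for loss of sulfur dioxide from `COC1=CCO[S@@](=O)C1`, and what does the phrase "the barrier" stand for in this case?

Answer. The reactant `CO[C:3]1=[CH:5][CH2:7][O:4][S@@:9](=O)[CH2:8]1` is a six-membered ring. C3 bears a methoxy group and is drawn with a double bond to C5. C7 is a methylene group between C5 and the ring oxygen O4. C8 is a methylene group between C3 and the sulfur S9, which carries a further oxygen outside the ring. To reach `[CH2:7]=[CH:5][C:3](=[CH2:8])OC` and `O=[S:9]=[O:4]`, C8-S9 breaks and C7-O4 breaks. C8-C3 rises to a double bond, C5-C7 rises to a double bond, O4-S9 rises to a double bond, and C3-C5 drops to a single bond. The reacting atoms form a ring of six atoms at the transition state, and the path is exo.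

The forecaster reasoned that the two ring bonds to be broken are weak and that the leaving fragment is a stable small molecule. It reasoned that the methoxy group would stabilise the transition state, so the climb was expected to be an easy one. For the reaction energy, the forecaster argued that two ring bonds are traded for new double-bond character and conjugation. It thought that electronic energy leaves out the entropy gain, so the balance should be slightly unfavourable.

The convention comes next: the level is ωB97M-V/def2-TZVP//B3LYP-D3(BJ)/def2-SVP in the gas phase and the energies are given in electronic energy, unless something else is named; a barrier is counted from the reactant at its lowest located minimum. The calculation finds a 24.1 kcal/mol barrier in electronic energy above the reactant at its lowest located minimum at ωB97M-V/def2-TZVP//B3LYP-D3(BJ)/def2-SVP in the gas phase. The blind forecast of 23.0 kcal/mol for the barrier in electronic energy above the reactant at its lowest located minimum at ωB97M-V/def2-TZVP//B3LYP-D3(BJ)/def2-SVP in the gas phase was 1.1 kcal/mol too low, which counts as a hit. For the fragmentation as a whole the computed result is a reaction energy of 8.7 kcal/mol in electronic energy between the separate, relaxed molecules of the two sides at ωB97M-V/def2-TZVP//B3LYP-D3(BJ)/def2-SVP in the gas phase. On this balance of the two sides, the blind forecast of 6.0 kcal/mol for the reaction energy in electronic energy between the separate, relaxed molecules of the two sides at ωB97M-V/def2-TZVP//B3LYP-D3(BJ)/def2-SVP in the gas phase was 2.7 kcal/mol too low.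

The starting point is the next thing to look at. For the same saddle point there is also a 19.6 kcal/mol barrier in electronic energy above the minimum at the reactant end of the path at ωB97M-V/def2-TZVP//B3LYP-D3(BJ)/def2-SVP in the gas phase. Turning to the level of theory, on the geometries optimised at B3LYP-D3(BJ)/def2-SVP, the saddle point's and those of the minima on both sides, the barrier in electronic energy above the reactant at its lowest located minimum in the gas phase comes to 19.8 kcal/mol at B3LYP-D3(BJ)/def2-SVP, 27.0 kcal/mol at M06-2X/6-311+G(d,p), 25.0 kcal/mol at M06-2X/def2-TZVP and 24.1 kcal/mol at ωB97M-V/def2-TZVP. For one of these levels, set against B3LYP-D3(BJ)/def2-SVP, M06-2X/6-311+G(d,p)//B3LYP-D3(BJ)/def2-SVP raises the barrier, counted from the reactant at its lowest located minimum, by 7.2 kcal/mol, both in electronic energy in the gas phase. For the other basis set with the same functional, set against B3LYP-D3(BJ)/def2-SVP, M06-2X/def2-TZVP//B3LYP-D3(BJ)/def2-SVP raises the barrier, counted from the reactant at its lowest located minimum, by 5.1 kcal/mol, both in electronic energy in the gas phase.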